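`[H]/N=[C:1](N=C)/[C:9]([OH:7])=[CH:5]\O`

What changes in this reaction, and how high is its barrier? Start with what sits on the reacting atoms. C9 and C5 share a double bond; C9 bears the hydroxyl group of O7, and C5 bears a hydrogen and a second hydroxyl group. C1, bonded to C9, bears two nitrogens: one joined to it by a double bond and carrying a hydrogen, the other joined to it by a single bond and linked by a double bond to a methylene end. The reaction as drawn is `[H]/N=[C:1](N=C)/[C:9]([OH:7])=[CH:5]\O>>[H]/N=[C:1](\N=C)[CH:5](O)/[C-:9]=[O+:7]/[H]`.

What changes in this step is this: a carbon-carbon bond forms, a carbon-carbon bond breaks, a carbon-oxygen single bond becomes a double bond and a carbon-carbon double bond becomes a single bond; the class of this step holds steps that start from one molecule, taken from a public data set and computed anew, that share one pattern of such changes with it. In the steps of one class the same bonds change and the same ones share an atom; the members have at most 10 non-hydrogen atoms.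

In this step C1-C5 forms and C9-C1 breaks, so C1 and its two nitrogens end up on C5. C9-C5 drops to a single bond and C9-O7 rises to a double bond. In the product, C5 bears C1 and C9 beside its hydrogen and hydroxyl group. C9 has two neighbours, C5 and O7, and a formal negative charge, while O7 carries its hydrogen and a formal positive charge. At the saddle point, three of the four labelled atoms form a ring and the other lies outside it.

The two barriers told here count from the minimum at the reactant end of the path; in this class one molecule passes through the saddle point; all at B3LYP-D3(BJ)/def2-SVP in the gas phase, the geometries and harmonic frequencies too. At absolute zero the vibrations still hold energy, the zero-point energy; its change up to the saddle point corrects the electronic barrier. A correction of -1.7 kcal/mol leads from this step's barrier of 74.7 kcal/mol in electronic energy to 73.0 kcal/mol with zero-point energy. 65 steps counted for the class: a median correction of -1.9 kcal/mol, four in five between -2.5 kcal/mol and -1.4 kcal/mol; this step's correction lies inside that range. On a further step of the class take 1.9 kcal/mol off the electronic barrier and keep a margin of 0.6 kcal/mol: that held in at least four of five counted steps. Tried on this step: 74.7 kcal/mol with 1.9 kcal/mol taken off comes to 72.8 kcal/mol; the calculation gives 73.0 kcal/mol: 0.2 kcal/mol off, inside the margin.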